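Start with what is drawn. `[CH2:2]=[O:8]` is formaldehyde: C2 doubly bonded to O8, with only hydrogens on C2. The other partner, `C=[C:1]=[CH:5][CH:4](C)N`, has a methylene end on C1, and C1 is also doubly bonded to C5. C5 bears one hydrogen and is joined to C4. On C4 stand a methyl group, an amino group and the hydrogen H4, the one that moves.

In the product, `C=[C:1](/[CH:5]=[C:4](/C)N)[CH2:2][OH:8]`, C2 is bonded to C1 and the former H4 is bonded to O8. For a synthetic chemist that is a tidy bond count: C2-C1 and O8-H4 form, and C4-H4 breaks. C1-C5 drops to a single bond, C2-O8 drops to a single bond, and C4-C5 rises to a double bond. At the saddle point the reacting atoms O8, C2, C1, C5, C4 and H4 form a ring of six atoms.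

That saddle point and the minima on both sides were optimised at B3LYP-D3(BJ)/def2-SVP. The other levels are single points on those geometries. How high is the barrier for this step, and how far does the number depend on the level that is attached to it?

Unless something else is named, an energy here is an electronic energy at B3LYP-D3(BJ)/def2-SVP in the gas phase, and a barrier is counted from the separated molecules. For the step as drawn, the calculation arrives at a barrier in electronic energy above the separated molecules at B3LYP-D3(BJ)/def2-SVP in the gas phase that comes to 17.7 kcal/mol. The first single point brings a barrier in electronic energy above the separated molecules at B3LYP/def2-SVP//B3LYP-D3(BJ)/def2-SVP in the gas phase that comes to 23.0 kcal/mol. The second single point brings a barrier in electronic energy above the separated molecules at M06-2X/def2-TZVP//B3LYP-D3(BJ)/def2-SVP in the gas phase that comes to 24.4 kcal/mol.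

Which way does each differ from the level of the geometry, and by how much? At B3LYP-D3(BJ)/def2-SVP, in electronic energy, the D3(BJ) dispersion term lowers the barrier, counted from the separated molecules, by 5.3 kcal/mol. As for the other single point, in electronic energy in the gas phase, the change from B3LYP-D3(BJ)/def2-SVP to M06-2X/def2-TZVP//B3LYP-D3(BJ)/def2-SVP raises the barrier, counted from the separated molecules, by 6.7 kcal/mol.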